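In the step `CC(=O)c1ccc([C:3]2=[C:6](C#N)[C@H:9]3O[C@@H:2]2[CH:8]=[CH:4]3)cc1>>CC(=O)c1ccc([C:3]#[C:6]C#N)cc1.o1[cH:9][cH:4][cH:8][cH:2]1`, the alkene carbon C3 carries a phenyl ring with an acetyl group in the para position, and its double-bond partner C6 carries a cyano group. Next to these two carbons stand the bridgehead carbons: C2 is bonded to C3, C9 is bonded to C6, each has one hydrogen, and one oxygen atom is bonded to both. C2 also holds C8 and C9 also holds C4, and these two carbons, each with one hydrogen, form the second double bond of the reactant. Read as drawn, the carbon skeleton is a six-membered ring, and the oxygen bridge divides it into two five-membered rings, one running through C3 and C6, the other through C8 and C4.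

Setting the two sides of the reaction against each other, two bonds break, C9-C6 and C2-C3, and no bond forms between atoms that were apart. C3 and C6 stay bonded and end as the two carbons of the alkyne `CC(=O)c1ccc([C:3]#[C:6]C#N)cc1`, with the aryl ring on C3 and the cyano group on C6. The other fragment keeps both carbon-oxygen bonds, so C2, C8, C4, C9 and the oxygen remain a five-membered ring, which is furan, `[cH:8]1[cH:4][cH:9]o[cH:2]1`. The change can be drawn with three curved arrows around the six-membered ring of the reactant: the pair of C9-C6 moves into C3-C6, the pair of C2-C3 moves into C8-C2, and the second pair of C4-C8 moves into C9-C4.

Each number in a solvent rests on single points at the gas-phase geometries, in electronic energy at B3LYP-D3(BJ)/def2-SVP, and is set against the gas phase; the barrier is counted from the minimum at the reactant end of the path; up to 0.5 kcal/mol counts as about the same. The calculation finds a barrier of 32.8 kcal/mol in the gas phase for this fragmentation. In acetonitrile the conductor-like model lowers the barrier by 0.7 kcal/mol and SMD lowers it by 0.1 kcal/mol: the second counts as about the same as in the gas phase. In toluene the conductor-like model lowers the barrier by 0.3 kcal/mol and SMD raises it by 0.2 kcal/mol: both count as about the same as in the gas phase. The aryl ring stays on C3 and the cyano group stays on C6 from reactant to product. Between the two solvents in the conductor-like model the barrier differs by 0.4 kcal/mol, which counts as about the same. The charges are IAO charges. The labelled atoms are the six carbons of the ring as drawn, C3 and C6 of the substituted alkene, C2 and C9 at the bridgeheads, C8 and C4 of the second double bond: C9-C6 and C2-C3 break, C3-C6 rises to a triple bond, C9-C4 and C8-C2 rise to double bonds, and C4-C8 drops to a single bond. At the transition state the labelled atoms bear about as much charge, signs aside, as at the reactant end of the path. In every 100 steps computed alike whose labelled atoms bear about as much charge, signs aside, at the transition state, acetonitrile in the conductor-like model lowers the barrier in 46, raises it in 18 and leaves it about the same in 36: this step belongs to the 46 with the lower barrier; in SMD acetonitrile leaves this step's barrier about the same. On the same geometries the more reliable ωB97M-V/def2-TZVP gives this step a gas-phase barrier of 39.8 kcal/mol.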